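`O=[S:2]1(=O)[CH2:5][CH:6]=[C:1](c2ccccc2F)[CH2:7]1>>O=[S:2]=O.Fc1ccccc1[C:1]([CH:6]=[CH2:5])=[CH2:7]`

`O=[S:2]1(=O)[CH2:5][CH:6]=[CH:1][CH2:7]1>>O=[S:2]=O.[CH2:5]=[CH:6][CH:1]=[CH2:7]`

One class holds both reactions shown: taken from left to right as drawn, either one is a cheletropic loss of sulfur dioxide from a 3-sulfolene to a diene.

A single group separates the two structures: C1 bears a 2-fluorophenyl ring in the 2-fluorophenyl member and a hydrogen atom in the hydrogen member. The left-hand side of each reaction holds one molecule, a five-membered ring of one sulfur and four carbon atoms. Around that ring the atoms run S2, C5, C6, C1, C7, and the double bond lies between C6 and C1. The right-hand side holds two molecules: sulfur dioxide and an open-chain diene, whose carbon chain runs C5, C6, C1, C7.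

The bond changes are the same in both reactions. The C5-S2 and C7-S2 bonds break, and the ring is gone. C5-C6 rises to a double bond, C1-C7 rises to a double bond, and C6-C1 drops to a single bond.

The changed group stands on C1 on each side, and C1 is itself an atom whose bonds change, in C6-C1 and C1-C7. On the left-hand side, C1 has no bond to S2: it lies next to C7, which holds one of the two bonds that break. On the right-hand side, C1 is an inner carbon of the diene, between C6 and C7.

Reactants and products keep their gas-phase structures, and the solvent model is applied to these in a single-point calculation; the level B3LYP-D3(BJ)/def2-SVP and electronic energy are common to the four reaction energies; both reaction energies are defined alike: the difference between the separate, relaxed molecules of the two sides, with the left-hand side subtracted; which member has the lower, that is the more negative, reaction energy is said only for differences above 1.0 kcal/mol.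

The 2-fluorophenyl member's reaction energy in the gas phase amounts to 9.9 kcal/mol, the hydrogen member's to 6.0 kcal/mol: a difference of 3.9 kcal/mol, and the hydrogen member lies lower.

Taken in a conductor-like polarizable continuum model of acetonitrile, the reaction energy is 13.2 kcal/mol in the 2-fluorophenyl member's case and 9.8 kcal/mol in the hydrogen member's; the hydrogen member's reaction energy is the lower of the two, by 3.4 kcal/mol.

On paper, the hydrogen member's reaction forwards and the 2-fluorophenyl member's backwards add up to an exchange, whose energy is the hydrogen member's reaction energy less the 2-fluorophenyl member's.

The 2-fluorophenyl member's reaction energy shifts by +3.3 kcal/mol between the gas phase and the conductor-like model of acetonitrile; the hydrogen member's shifts by +3.8 kcal/mol: the difference goes from -3.9 kcal/mol to -3.4 kcal/mol, a change of 0.5 kcal/mol.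

From 285 reactions of this class 365 pairs were formed and counted: one reaction energy shifts by 3.2 kcal/mol and a pair's difference by 0.5 kcal/mol (median sizes); in eight pairs out of ten the difference changes by 0.9 kcal/mol at most; of 269 pairs with a lower member in the gas phase, that member is still the lower in the conductor-like model of acetonitrile in 258, the other one in none, and the call is too close in 11; that count includes this pair.

On a further pair from this class, take the difference as it stands in the gas phase and use that value in the conductor-like model of acetonitrile: eight pairs out of ten stay within 0.9 kcal/mol; in 258 of the 269 ranked pairs the lower member stays the same; single reaction energies are shifted at least twice as much, 3.2 kcal/mol against 0.5 kcal/mol in the median; the accuracy of the continuum model is not what these counts test.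

The rule, applied to this pair, misses by 0.5 kcal/mol, within the 0.9 kcal/mol allowed; the ranking is the same both times: the hydrogen member lies lower in the gas phase and in the conductor-like model of acetonitrile.

How often such an estimate holds was counted on some computed cases of the class; for further cases it may hold less often.

On the same geometries the more reliable ωB97M-V/def2-TZVP gives gas-phase reaction energies of +18.3 kcal/mol for the 2-fluorophenyl member and +16.6 kcal/mol for the hydrogen member.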